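The forecaster thought first of the formal charges in `[BH3-:9][NH3+:4].C[C:8](C)=[N:6]c1ccc(Br)cc1>>[BH2:9][NH2:4].C[CH:8](C)[NH:6]c1ccc(Br)cc1`. As drawn, from left to right, this step is a transfer of two hydrogens from an amine borane to an imine. Partner A is `[BH3-:9][NH3+:4]`, which bears N4, H4, H9 and B9, and partner B is `C[C:8](C)=[N:6]c1ccc(Br)cc1`, which bears N6 and C8. In partner A, boron carries the formal negative charge and N4 the formal positive one; B9 and N4 are joined to each other, H9 sits on B9 and H4 sits on N4. In partner B, C8 carries two methyl groups and is doubly bonded to N6, and N6 carries a benzene ring with a bromine atom para to the nitrogen. Two bonds must form, H4-N6 and H9-C8, and two must break, H4-N4 and B9-H9. The C8-N6 bond drops to a single bond.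

The forecaster reasoned that the negative boron should lend H9 hydridic character, and that the ammonium-type nitrogen should make H4 acidic. It reasoned that the two ends of partner A would suit the polarised double bond of the imine. The forecaster reasoned that a cyclic arrangement should link the two transfers. The forecaster reasoned that the two methyl groups should make hydride attack at C8 somewhat harder. It reasoned that the aryl group should lower the basicity of N6. The forecaster judged that these effects would roughly cancel, and that partner B would behave like an ordinary imine with two alkyl groups on carbon. The forecaster reasoned that a cyclic transfer to such an imine should allow a firm estimate of the barrier. The forecaster expected the new bonds to make the step clearly exothermic. The forecaster inferred from this that the transition state should not be late. The forecaster concluded that the transition state should stand near the middle of the path. The forecaster expected B9-H9 to be stretched beyond its normal length at the transition state, and expected H4-N4 to be lengthened as well.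

The calculation starts from the energy of the step. Energies are given in electronic energy at ωB97M-V/def2-TZVP//B3LYP-D3(BJ)/def2-SVP in the gas phase, unless something else is named, and a barrier is counted from the separated molecules. Between the two sides of the reaction, it places a reaction energy of -28.4 kcal/mol in electronic energy between the separate, relaxed molecules of the two sides at ωB97M-V/def2-TZVP//B3LYP-D3(BJ)/def2-SVP in the gas phase. The path runs in one stage. Next comes the cost of reaching the transition state, split over the two partners. The electronic distortion energy of partner A at B3LYP-D3(BJ)/def2-SVP in the gas phase, 31.7 kcal/mol, is larger than that of partner B, 10.9 kcal/mol. Between the partners, the saddle point carries an electronic interaction energy of -37.3 kcal/mol between the two distorted partners at the transition state at B3LYP-D3(BJ)/def2-SVP in the gas phase. The 31.7 kcal/mol of electronic energy to distort partner A, the 10.9 kcal/mol of electronic energy to distort partner B and the electronic interaction energy of -37.3 kcal/mol between them add up to the barrier of 5.3 kcal/mol in electronic energy above the separated molecules at B3LYP-D3(BJ)/def2-SVP in the gas phase. For the step as a whole, the calculation yields a barrier in electronic energy above the separated molecules at ωB97M-V/def2-TZVP//B3LYP-D3(BJ)/def2-SVP in the gas phase that comes to 12.4 kcal/mol. The blind forecast of 22.0 kcal/mol for the barrier in electronic energy above the separated molecules at ωB97M-V/def2-TZVP//B3LYP-D3(BJ)/def2-SVP in the gas phase was 9.6 kcal/mol too high.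

The geometry of the transition state is the next question, beginning with the bonds that break. On the nitrogen side, the path runs from H4-N4 at 1.04 Å at the reactant end of the path to H4-N4 at 1.28 Å at the transition state. The forecast of 1.18 Å for H4-N4 was 0.10 Å too short, which counts as a hit. On the boron side, the path runs from B9-H9 at 1.23 Å at the reactant end of the path to B9-H9 at 1.34 Å at the transition state. The forecast of 1.40 Å for B9-H9 was 0.06 Å too long, which counts as a hit. Of the forming bonds, the optimised structure shows H4-N6 at 1.30 Å, and the path ends with H4-N6 at 1.01 Å at the product end of the path. At the carbon end, the structure shows H9-C8 at 1.55 Å at the transition state, and the path ends with H9-C8 at 1.10 Å at the product end of the path.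

The last question concerns the look of the transition state. Bond orders are Wiberg bond orders in the IAO basis and charges are IAO charges, at B3LYP-D3(BJ)/def2-SVP. The bond order of H9-C8 at the transition state, 0.31, is smaller than that of H4-N6, 0.43, and the bond order of H4-N4 at the transition state, 0.47, is smaller than that of B9-H9, 0.62. The two bonds between the heavy atoms stand at a bond order of 1.39 for C8-N6 at the transition state and a bond order of 0.94 for B9-N4. The four forming and breaking bonds have made 39% of their change in bond order on average, with a synchronicity of 0.94 at the transition state. The blind forecast that the transition state would be central does not hold: the transition state is early.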